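`C[NH:1][CH2:2][C:8](O)=[O:5].C[OH:3]`

I list the bonds. C8-N1 forms, O5-H3 forms, C2-O3 forms. O3-H3 breaks and C2-N1 breaks. I write the reaction out to keep the labels straight: `C[NH:1][CH2:2][C:8](O)=[O:5].C[OH:3]>>C[O:3][CH2:2][C:8](O)([OH:5])[NH:1]C`. The nitrogen N1 sits on C2 in the reactant and on C8 in the product. The methanol oxygen O3 takes the place on C2, and H3 goes from O3 to the carbonyl oxygen O5. The reacting atoms form a ring of six atoms at the transition state.

Now the one change. In `C[NH:1][CH2:2][C:8](=[O:5])O` the atom C8 carries a hydroxy group. In `C[NH:1][CH2:2][C:8](N)=[O:5]` the same atom carries an amino group. Methanol, `C[OH:3]`, is the partner in both. The varied group stands directly on C8, an atom that takes up a new bond, and C8 is bonded to O5, which receives H3.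

My questions. What does the swap do to the barrier? Which bonds at the saddle point differ between the two members? Where does each step finish in energy?

I need energies, and the convention comes with them: the level is B3LYP-D3/TZVP in the gas phase and the energies are given in electronic energy, unless something else is named; a barrier is counted from the separate reactants, each as the data set optimised it on its own. The energies are the RGD1 data set's own, at B3LYP-D3/TZVP; the set assigned each saddle point to its reaction with a trained classifier and reports no path followed from any of them at a DFT level; bond orders and charges are ours, at B3LYP-D3(BJ)/def2-SVP on the data set's geometries. On the barrier, the calculation finds that going from the amino member to the hydroxy member lowers the barrier in electronic energy at B3LYP-D3/TZVP in the gas phase (above the separate reactants, each as the data set optimised it on its own) by 10.2 kcal/mol, from 65.9 kcal/mol to 55.7 kcal/mol.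

Next the saddle points. For shares of change I note that by bond order is meant the Wiberg bond order in the IAO basis, at B3LYP-D3(BJ)/def2-SVP on the data set's geometries. The group stands on C8. I ask about C8-N1 and the heavy-atom bonds around C2, and the comparison is that the two members are about the same in the C8-N1 distance, the C2-O3 distance, the C2-N1 distance, the share of its change in bond order that C8-N1 has made, the share of its change in bond order that C2-O3 has made and the share of its change in bond order that C2-N1 has made, all at the transition state. Within the hydroxy member, at the transition state of the hydroxy member, C8-N1 is further along than C2-O3, and C2-N1 is further along than C2-O3 at the transition state of the hydroxy member. Within the amino member, at the transition state of the amino member, C8-N1 is further along than C2-O3, and C2-N1 is further along than C2-O3 at the transition state of the amino member.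

O5 is the neighbour of C8. I turn to the hydrogen H3 between O3 and O5. On the new bond to O5, O5-H3 at the transition state of the hydroxy member, 1.69 Å, is longer than that bond at the transition state of the amino member, 1.48 Å. In bond order, the share of its change in bond order that O5-H3 has made at the transition state of the amino member, 32%, is larger than that at the transition state of the hydroxy member, 20%. On the bond to the methanol oxygen, O3-H3 at the transition state of the hydroxy member, 1.02 Å, is shorter than that bond at the transition state of the amino member, 1.07 Å, and the share of its change in bond order that O3-H3 has made at the transition state of the hydroxy member, 22%, is smaller than that at the transition state of the amino member, 32%.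

I check the proton bonds against the nitrogen shift in each member. For the hydroxy member, at the transition state of the hydroxy member, C8-N1 is further along than O5-H3, and at the transition state of the hydroxy member, C2-N1 is further along than O3-H3. For the amino member, C8-N1 is further along than O5-H3 at the transition state of the amino member, and at the transition state of the amino member, O3-H3 is less advanced than C2-N1. On the position of the saddle point, the transition state is central in both members.

Then the product side: the reaction energy in electronic energy at B3LYP-D3/TZVP in the gas phase (between the molecules of the two sides, each as the data set optimised it on its own) for the amino member, 8.6 kcal/mol, is higher than that for the hydroxy member, 3.6 kcal/mol.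

Which O5-H3 distance goes with which barrier in this pair?

In this pair the lower barrier in electronic energy at B3LYP-D3/TZVP in the gas phase goes with the longer O5-H3 distance at the transition state.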